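How far apart do the two computed barriers of this step lie, where does that gap stand among the steps of its class, and what allowance does it give for a next step of the class? In the reaction as drawn, `CC(=O)[N-:9][N+:8](C)=[CH2:5].CC(=O)O[CH:1]=[CH2:6]>>CC(=O)O[C@H:1]1[CH2:5][N:8](C)[N:9](C(C)=O)[CH2:6]1`, an acetyl group sits on N9, a methyl group on N8 and the oxygen of an acetate group on C1, while C5 and C6 are bare methylene carbons. The step drawn here, read from left to right, is a 1,3-dipolar cycloaddition of an azomethine imine to an alkene. The azomethine imine, `[CH2:5]=[N+:8](C)[N-:9]C(C)=O`, offers the chain C5, N8, N9: C5 is double-bonded to N8, N8 carries the formal positive charge, and N9 carries the formal negative charge, with the carbonyl carbon of its acetyl group bonded directly to it. The alkene, `[CH2:6]=[CH:1]OC(C)=O`, is vinyl acetate: C1 bears one hydrogen and the acetate oxygen, and C6 is its methylene end, double-bonded to C1. Two bonds form in this step. C5-C1 forms between the methylene carbon of the azomethine imine and the oxygen-bearing carbon of the alkene, and N9-C6 forms between the acetylated nitrogen and the methylene end of the alkene. C5-N8 drops to a single bond, and C1-C6 drops to a single bond. The carbonyl groups of the acetyl and acetate units take no part in these changes. The transition state of this step has the endo shape. The product, `CC(=O)O[C@H:1]1[CH2:5][N:8](C)[N:9](C(C)=O)[CH2:6]1`, has a new five-membered ring with its two nitrogens adjacent and no formal charges; C1 is drawn as a stereocentre bearing the acetate oxygen. Both barriers are electronic energies in the gas phase, counted from the separated molecules, on geometries from B3LYP-D3(BJ)/def2-SVP. This step's barrier reads 6.1 kcal/mol at B3LYP-D3(BJ)/def2-SVP and 10.6 kcal/mol at ωB97M-V/def2-TZVP, a move by +4.5 kcal/mol. The 95 steps of its class computed alike show +5.7 kcal/mol in the median for that change, eight of ten between +5.0 kcal/mol and +7.1 kcal/mol: this step lies under the lower end of that span. A next step of this class computed alike: its barrier at B3LYP-D3(BJ)/def2-SVP plus the class's median, give or take 1.4 kcal/mol, is what to expect at ωB97M-V/def2-TZVP: it held in eight of ten or more of these steps. For this step the sum is 11.8 kcal/mol and the barrier at ωB97M-V/def2-TZVP 10.6 kcal/mol: 1.2 kcal/mol apart, within the allowance; the allowance is the longer of the span's two sides, so a step beyond the span's nearer end can still lie within the allowance; without the median added the miss is 4.5 kcal/mol; this step is itself among the 95 steps counted.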